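The answer opens with the bonds that form and break, and these are read from the step itself: `CC[C:5](c1ccc2c(c1)sc(=O)n2CCN(C)C)=[O:7].[MnH:6]<-1<-2(<-[C-]#[O+])(<-[C-]#[O+])<-[NH:4](CC[P:2]2(C)C)CC[P:8]1(C)C>>CC[C@@H:5](c1ccc2c(c1)sc(=O)n2CCN(C)C)[O-:7].[Mn+:6]<-1<-2(<-[C-]#[O+])(<-[C-]#[O+])<-[P:8](C)(C)CC[NH:4]1CC[P:2]2(C)C`. As drawn, C5-H6 forms while Mn6-H6 breaks. The step is the shift of a hydride from a pincer complex of manganese to a carbonyl group, as far as the ion pair. In the starting complex Mn6 holds two carbon monoxide ligands and an amine pincer with two dimethylphosphino arms. The origin of geometries and energies is the neural network potential OrbMol v2. Mn6 also holds H6 as its hydride, and N4, the central donor of the pincer, carries H4. The ketone carbon C5 bears O7, an ethyl group and an aryl ring fused to a second ring that contains nitrogen and sulfur, and a side chain on that second ring ends in a dimethylamino group. At the start the two molecules lie together as one complex. In the drawn end, O7 carries the negative charge, Mn6 carries the positive charge, and C5 holds the former H6 in a defined configuration.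

The forecaster saw the drawing, the kind of step, the method and a note on the starting form, and no number. The forecaster reasoned that the carbon monoxide ligand near H6 and the two electron-rich phosphine arms made H6 quite hydridic, though it was probably mistaken to credit that carbon monoxide, a π acceptor that draws electron density from the metal. It judged that the small dimethylphosphino arms left the ketone room to approach. It expected H4 to hold O7 by a hydrogen bond, and it took this outer-sphere arrangement for the main stabilisation of the developing alkoxide, as charge separation in the gas phase is otherwise costly. It judged the ketone only mildly electrophilic and gave the distant dimethylamine little part in the step. It reasoned that an ion pair with a cationic metal made the step uphill or about thermoneutral, which pushed the saddle point late, towards the product. It expected the hydrogen bond from H4 to O7 to tighten along the path and to hold the barrier down.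

The answer now turns to the calculation. All three points were calculated as singlets. Consider first the moving hydrogen. At the saddle point C5-H6 stands at 1.66 Å, and at the transition state Mn6-H6 reads 1.70 Å. The forecast of 1.50 Å for C5-H6 in the transition structure proved 0.16 Å too short. The guess for Mn6-H6 at the saddle point, 1.84 Å, was 0.14 Å too long. What holds the substrate at the saddle point? O7···H4 is 1.83 Å at the transition state, and N4-H4 is 1.03 Å at the transition state. O7-C5 is 1.25 Å at the saddle. The pincer donors complete the picture. At the transition state Mn6-N4 stands at 2.15 Å, and Mn6-P2 stands at 2.26 Å at the saddle point. At the saddle point Mn6-P8 comes to 2.25 Å. Two remarks concern the end of the step. The step ends at an ion pair, in which O7 is held by H4 on N4, and though it is not drawn, at the end H6 is still held by Mn6 as well. No bond lengths are given for the start and the end, as too few were checked.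

The energy account comes last. OrbMol v2 aims to copy ωB97M-V/def2-TZVPD; a small network trained at this level on similar steps corrected its electronic energies. Zero-point energy is missing from the electronic energies, and a hydrogen moves in this step. The measure is gas-phase electronic energy, from the starting form. The step has a 5.6 kcal/mol barrier. A single arrangement and conformer of the partners was followed, and a lower one may exist. For the barrier the guess was 14.0 kcal/mol, 8.4 kcal/mol too high. End minus start comes to 0.3 kcal/mol, and the two count as level.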